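In the first reactant, `[CH:7]#[N+:5][O-:8]`, C7 bears a single hydrogen and no other substituent. C7 is joined by a triple bond to N5, which carries the formal positive charge, and N5 is joined to O8, which carries the formal negative charge. The second reactant, `COC(=O)[C:9]1=[CH:2]CCC1=O`, is a cyclopentenone. Its ring has five members: the ketone carbonyl carbon, the alkene carbons C9 and C2, and two methylene carbons. C9 stands next to the ketone carbonyl carbon and bears a methyl ester group, and it carries no hydrogen. C2 bears one hydrogen and is joined to a methylene carbon of the ring.

The whole change, `[CH:7]#[N+:5][O-:8].COC(=O)[C:9]1=[CH:2]CCC1=O>>COC(=O)[C@@:9]12C(=O)CC[C@@H:2]1[O:8][N:5]=[CH:7]2`, is one step. The new bond C7-C9 forms between the hydrogen-bearing end of the first reactant and the ester-bearing alkene carbon, and in the same step the new bond O8-C2 forms at the other alkene carbon. C7-N5 drops to a double bond, and C9-C2 drops to a single bond. At the transition state, the reacting atoms C7, N5, O8, C2 and C9 form a ring of five atoms.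

The product, `COC(=O)[C@:9]12[CH:7]=[N:5][O:8][C@H:2]1CCC2=O`, contains two fused five-membered rings that share C9 and C2. The new ring runs from C9 through C2, O8, N5 and C7 back to C9. C9 is now a quaternary carbon bonded to the methyl ester group, the ketone carbonyl carbon, C2 and C7. The ketone stays in the carbocyclic ring, next to C9. C2 keeps its hydrogen and now bears O8, and C7 keeps its hydrogen and is doubly bonded to N5. The two methylene carbons link C2 to the ketone carbonyl carbon, as in the reactant.

As drawn, this reaction is a 1,3-dipolar cycloaddition of a nitrile oxide to an alkene; a card of that class is counted over 31 such reactions that we have computed ourselves, each with a path that joins its two ends; all of them pair a nitrile oxide with a cyclic enone, come from parent structures in which the group on the nitrile oxide's carbon and the group on the double-bond carbon beside the carbonyl carbon of the cyclopentenone are varied, and have 13 to 17 non-hydrogen atoms in all. The level is ωB97M-V/def2-TZVP//B3LYP-D3(BJ)/def2-SVP in the gas phase, the energies are electronic, and a barrier counts from the separated molecules. From 7.8 kcal/mol to 14.8 kcal/mol run the middle eight tenths of the card's barriers; the median of all is 11.9 kcal/mol. As an estimate for a member left out, the median of the others has a mean absolute error of 2.2 kcal/mol; for 58% of the members it lies within two kcal/mol. Made without this reaction, the estimate is 11.9 kcal/mol. The barrier from the calculation itself is 11.3 kcal/mol. That lies inside the span of the card's middle eight tenths. At 0.6 kcal/mol too high, the estimate's miss is smaller than the card's mean error of 2.2 kcal/mol. At the saddle point, for C7-C9 eight of ten of the card's reactions have 2.10 Å to 2.29 Å, the card estimates 2.20 Å, and the calculation gives 2.20 Å; for O8-C2 eight of ten of the card's reactions have 2.11 Å to 2.58 Å, the card estimates 2.41 Å, and the calculation gives 2.20 Å. Judged by how far the bond changes have come, the transition state is early.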